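`[cH:4]1[cH:5][n:3][n:10][cH:9][n:6]1.CC(C)[C:11](C)=[CH2:8]>>CC(C)[C@@:11]1(C)[C@H:9]2[N:10]=[N:3][C@H:5]([CH:4]=[N:6]2)[CH2:8]1`

`[cH:4]1[cH:5][n:3][n:10][cH:9][n:6]1.CC(=O)[C:11](C)=[CH2:8]>>CC(=O)[C@:11]1(C)[C@@H:9]2[N:10]=[N:3][C@@H:5]([CH:4]=[N:6]2)[CH2:8]1`

The two reactions shown share their class: either one, taken from left to right as drawn, is a Diels-Alder reaction of an azine with an alkene or allene.

One group separates the two drawings: C11 of the alkene carries an isopropyl group in the isopropyl member and an acetyl group in the acetyl member. On the left-hand side of each reaction stand two molecules: the same six-membered azine ring, with ring atoms C4, C5, N3, N10, C9 and N6, and an alkene whose double bond C8-C11 has a methylene end at C8 and, at C11, a methyl group beside the changed group. On the right-hand side stands one bicyclic molecule. Two bonds form in both members: C5-C8 and C9-C11. No pair of atoms loses its bond outright. C8-C11 drops to a single bond. In the former azine ring, N3-N10 rises to a double bond and C4-N6 rises to a double bond, while C5-N3, N10-C9, C4-C5 and C9-N6 each drop to a single bond. C5 and C9 are the bridgeheads of the product, linked through three two-atom bridges: N3-N10, C4-N6 and C8-C11. The changed group sits on C11 on both sides: on the left on an alkene carbon, on the right on a ring carbon bonded to C9 and C8, directly on an atom whose bonds change.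

Which member has the lower, that is the more negative, reaction energy is said only for differences above 1.0 kcal/mol; reactants and products keep the structures optimised at B3LYP-D3(BJ)/def2-SVP, at whichever level their energy is computed; right-hand side less left-hand side, taken between the separate, relaxed molecules of the two sides: that is either member's reaction energy; what is compared throughout is the electronic reaction energy in the gas phase.

At M06-2X/def2-TZVP the reaction energy of the isopropyl member is -14.5 kcal/mol and that of the acetyl member -13.2 kcal/mol: the isopropyl member is lower in reaction energy by 1.3 kcal/mol.

The isopropyl member's reaction energy at ωB97M-V/def2-TZVP amounts to -17.1 kcal/mol, the acetyl member's to -16.3 kcal/mol: a difference of 0.8 kcal/mol, too close to call.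

On paper, the acetyl member's reaction forwards and the isopropyl member's backwards add up to an exchange, whose energy is the acetyl member's reaction energy less the isopropyl member's.

Between M06-2X/def2-TZVP and ωB97M-V/def2-TZVP the shifts in reaction energy are -2.6 kcal/mol for the isopropyl member, -3.1 kcal/mol for the acetyl member; the difference was +1.3 kcal/mol and becomes +0.8 kcal/mol: a change of 0.5 kcal/mol.

For 319 counted pairs from 277 reactions of the class, a pair's difference changes by a median of 0.3 kcal/mol, against 2.9 kcal/mol for a reaction energy alone, both as sizes; in eight pairs out of ten the change is 0.7 kcal/mol or less; for the 234 pairs that can be ranked at M06-2X/def2-TZVP, the ranking at ωB97M-V/def2-TZVP is the same in 206, reversed in none and too close to call in 28; the pairs counted for the class include this pair.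

If a pair is a new one of this class, the difference at ωB97M-V/def2-TZVP can be put equal to the one at M06-2X/def2-TZVP, a rule that is off by 0.7 kcal/mol or less eight times out of ten; the ranking is kept in 206 of 234 ranked pairs; for a single reaction energy the median shift is 2.9 kcal/mol: at least twice a difference's 0.3 kcal/mol; whether either level is right in itself, these counts do not say.

Carried over unchanged, this pair's difference would be off by 0.5 kcal/mol, within the 0.7 kcal/mol allowed; the isopropyl member lies lower at M06-2X/def2-TZVP, while at ωB97M-V/def2-TZVP no lower member can be named.

How often such an estimate holds was counted on some computed cases of the class; for further cases it may hold less often.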